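How does `O=[C:7]1[CH2:6][CH:4](C(F)(F)F)[CH2:5]1` come apart into `C=C=O` and `C=CC(F)(F)F`, and what does the path look like on the way?

Let us begin with the drawing and read the ring atom by atom. It has four atoms: C7, C6, C4 and C5. C7 carries the carbonyl oxygen. On either side of C7 stands a methylene carbon, C6 on one side and C5 on the other. C4 stands opposite C7, joined to both methylene carbons, and it bears the trifluoromethyl group and one hydrogen.

Now see what must happen to reach the two molecules on the right. Two ring bonds break, C6-C4 and C5-C7. C6-C7 rises to a double bond, and C4-C5 rises to a double bond. C7 and C6 leave with the oxygen as the ketene, while C4 and C5 leave with the trifluoromethyl group as the alkene.

As drawn, from left to right, this step is a [2+2] cycloreversion of a cyclobutanone to a ketene and an alkene.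

Let us take a blind forecast next, made from the structures alone. The forecaster reasoned that the carbonyl carbon could stabilize a developing positive charge through the lone pairs of the oxygen. It reasoned that the carbon next to the carbonyl could hold negative or radical character. It concluded that C5-C7 would stretch first and that C6-C4 would lag behind. The trifluoromethyl group on C4 was thought to offer no help to the second bond. The forecaster expected this to sharpen the unevenness between the two bonds and to create no true intermediate. The forecaster expected one transition state and one stage, with no hidden second barrier. It reasoned that opening the small ring would pay back part of the cost of two broken bonds, and that making a ketene would add to the bill. The forecaster judged that the transition state would lie late, with C5-C7 essentially broken and C6-C4 considerably stretched.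

Keep those expectations in mind while we turn to the calculation and walk along the path. What follows is electronic energy at B3LYP-D3(BJ)/def2-SVP in the gas phase wherever nothing else is named, with each barrier counted from the minimum at the reactant end of the path. Charges are IAO charges and bond orders are Wiberg bond orders in the IAO basis. We will place ourselves by the stretch in which the bonds change, which is a part of the path and not the whole of it.

Take a point inside that stretch and read what the molecule shows there: the two breaking ring bonds, C6-C4 and C5-C7, and the energy it carries at that place. 49% into the stretch of the path in which the bonds change, the electronic energy at B3LYP-D3(BJ)/def2-SVP in the gas phase stands at 55.8 kcal/mol above the minimum at the reactant end of the path; C6-C4 is 2.43 Å long (bond order 0.48), C5-C7 is 1.66 Å long (0.74).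

The next thing to look for is the summit of the climb. Where does it stand? The transition state comes at 60% of the stretch of the path in which the bonds change. How high is it? The calculation gives a barrier of 57.7 kcal/mol in electronic energy above the minimum at the reactant end of the path at B3LYP-D3(BJ)/def2-SVP in the gas phase. Beside it stands a barrier of 63.2 kcal/mol in electronic energy above the minimum at the reactant end of the path at ωB97M-V/def2-TZVP//B3LYP-D3(BJ)/def2-SVP in the gas phase.

Now for the height itself. The blind forecast of 58.0 kcal/mol for the barrier in electronic energy above the minimum at the reactant end of the path at B3LYP-D3(BJ)/def2-SVP in the gas phase was 0.3 kcal/mol too high, which counts as a hit. As for the place of the saddle point on the path, the blind forecast that the transition state would be late does not hold: judged by how far the bond changes have come, the transition state is central.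

Then compare the two breaking bonds with each other at that summit. C6-C4 is further along than C5-C7 at the transition state. Each bond also has its own midpoint on the stretch: C6-C4 is half changed at 49% of the stretch of the path in which the bonds change, and C5-C7 is half changed at 64% of that stretch. Turning to the sequence, the blind forecast that C5-C7 would change before C6-C4 along the path has the numbers leaning against it: they put C6-C4 ahead, though not by enough on every measure for a firm call. Now the form of the whole passage: the forecast that the path would run in one stage holds: along the path the bonds change in one stage.

One more look at the molecule remains, at the closing edge of the stretch. What is left of the two ring bonds there? 99% into the stretch of the path in which the bonds change, the electronic energy at B3LYP-D3(BJ)/def2-SVP in the gas phase stands at 40.3 kcal/mol above the minimum at the reactant end of the path; C6-C4 is 2.80 Å long (bond order 0.02), C5-C7 is 2.40 Å long (0.08). The point at 99% of that stretch is not the path's end: its energy stands 14.3 kcal/mol above the minimum at the product end of the path. The whole step comes to a 26.0 kcal/mol reaction energy in electronic energy between the minima at the two ends of the path at B3LYP-D3(BJ)/def2-SVP in the gas phase.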